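From the diene `C/[CH:9]=[CH:8]/[CH:5]=[CH:7]/Cl` and the alkene `CNC(=O)[CH:1]=[CH2:3]` four paths start, and each of them ends in a six-membered ring. Two bonds form on every path. On every path, too, C8-C5 rises to a double bond, C9-C8 and C5-C7 drop to single bonds, and C1-C3 drops to a single bond. What differs is which end of the alkene meets which end of the diene, and whether the approach is endo or exo. In the diene, C9 carries the methyl group and C7 the chlorine. In the alkene, C1 carries the amide group and C3 is the methylene end. Path 1 forms C9-C3 and C7-C1 through an endo transition state and gives `CNC(=O)[C@H:1]1[CH2:3][C@@H:9](C)[CH:8]=[CH:5][C@H:7]1Cl`. Path 4 pairs the ends the other way, forming C9-C1 and C7-C3 through an exo transition state, and gives `CNC(=O)[C@H:1]1[CH2:3][C@H:7](Cl)[CH:5]=[CH:8][C@@H:9]1C`. Path 3 forms C9-C1 and C7-C3 through an endo transition state and gives `CNC(=O)[C@@H:1]1[CH2:3][C@H:7](Cl)[CH:5]=[CH:8][C@@H:9]1C`. Path 2 forms C9-C3 and C7-C1 through an exo transition state and gives `CNC(=O)[C@@H]1C[C@@H](C)C=C[C@H]1Cl`. At all four transition states the reacting atoms form a ring of six atoms, and in all four the amide carbonyl group is s-cis to the reacting C1-C3 double bond. How high is each barrier, and can one path be named ahead of the others?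

By bond order is meant the Wiberg bond order in the IAO basis, at B3LYP-D3(BJ)/def2-SVP. How far have the new bonds come at each saddle point? For path 1, C9-C3 has made 43% of its change in bond order at the transition state of path 1, and C7-C1 has made 28% of its change in bond order. This saddle point shows a synchronicity of 0.80 at the transition state of path 1. For path 4, C9-C1 has made 29% of its change in bond order at the transition state of path 4, and C7-C3 has made 44% of its change in bond order. Its saddle point shows a synchronicity of 0.80 at the transition state of path 4. For path 3, C9-C1 has made 30% of its change in bond order at the transition state of path 3, and C7-C3 has made 42% of its change in bond order. Here the structure has a synchronicity of 0.83 at the transition state of path 3. For path 2, C9-C3 has made 43% of its change in bond order at the transition state of path 2, and C7-C1 has made 29% of its change in bond order. The last of the four structures has a synchronicity of 0.81 at the transition state of path 2.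

Now the energies. Unless something else is named, an energy here is an electronic energy at ωB97M-V/def2-TZVP on geometries from B3LYP-D3(BJ)/def2-SVP in the gas phase, and a barrier is counted from the separated molecules. Path 1 has a 16.4 kcal/mol barrier in electronic energy above the separated molecules at ωB97M-V/def2-TZVP//B3LYP-D3(BJ)/def2-SVP in the gas phase on path 1. Path 4 comes to a 16.7 kcal/mol barrier in electronic energy above the separated molecules at ωB97M-V/def2-TZVP//B3LYP-D3(BJ)/def2-SVP in the gas phase on path 4. Path 3 shows a 17.6 kcal/mol barrier in electronic energy above the separated molecules at ωB97M-V/def2-TZVP//B3LYP-D3(BJ)/def2-SVP in the gas phase on path 3. Path 2 has a 15.7 kcal/mol barrier in electronic energy above the separated molecules at ωB97M-V/def2-TZVP//B3LYP-D3(BJ)/def2-SVP in the gas phase on path 2. Set side by side, the barrier in electronic energy above the separated molecules at ωB97M-V/def2-TZVP//B3LYP-D3(BJ)/def2-SVP in the gas phase of path 2 and that of path 1 lie 0.7 kcal/mol apart, which counts as about the same, and path 2 and path 1 lie too close to name a winner.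

What of the pairs that share a shape? Between the two endo paths, the barrier in electronic energy above the separated molecules at ωB97M-V/def2-TZVP//B3LYP-D3(BJ)/def2-SVP in the gas phase on path 3, 17.6 kcal/mol, is higher than that on path 1, 16.4 kcal/mol. Between the two exo paths, the barrier in electronic energy above the separated molecules at ωB97M-V/def2-TZVP//B3LYP-D3(BJ)/def2-SVP in the gas phase on path 4, 16.7 kcal/mol, and that on path 2, 15.7 kcal/mol, are about the same. Over the four paths the calculation finds a range of 1.9 kcal/mol between the lowest and the highest value of the barrier in electronic energy above the separated molecules at ωB97M-V/def2-TZVP//B3LYP-D3(BJ)/def2-SVP in the gas phase in the series.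

Where do the saddle points stand on the way from the starting molecules to the rings? In the calculation, the transition state is early in all four paths. And the four products, how do they compare in reaction energy? The computed values run as follows, in rising order of the reaction energy in electronic energy between the separate, relaxed molecules of the two sides at ωB97M-V/def2-TZVP//B3LYP-D3(BJ)/def2-SVP in the gas phase: path 4, -48.4 kcal/mol; path 2, -46.9 kcal/mol, and path 1, -46.4 kcal/mol, about the same; path 3, -45.3 kcal/mol.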